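In `C/[N:8]=[C:9](\N)N[O:3][C:1](N)=O` the imine nitrogen N8 bears a methyl group and is double-bonded to C9. C9 also carries an amino group and an N-H nitrogen, and that nitrogen is bonded to O3. O3 in turn is attached to the carbonyl carbon C1, which holds an amino group of its own.

What has to change to reach `C[N:8]([C:1](N)=O)[C:9]1(N)N[O:3]1`? The carbamoyl group leaves oxygen and arrives on nitrogen: C1-O3 breaks and C1-N8 forms. The freed oxygen turns to the imine carbon, where C9-O3 forms and closes a three-membered ring of C9, the N-H nitrogen and O3. C9-N8 drops to a single bond.

How are the reacting atoms arranged at the saddle point? C1, O3, C9 and N8 form a ring of four atoms there, along which the carbamoyl carbon passes from O3 to N8.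

How high is the barrier of such a shift, and where does the product lie against the reactant? For the energies one convention applies: what follows is electronic energy at B3LYP-D3(BJ)/def2-SVP in the gas phase wherever nothing else is named, with each barrier counted from the minimum at the reactant end of the path. At the level that also gave the geometries, the calculation gives a 43.5 kcal/mol barrier in electronic energy above the minimum at the reactant end of the path at B3LYP-D3(BJ)/def2-SVP in the gas phase. For the product it gives a 17.7 kcal/mol reaction energy in electronic energy between the minima at the two ends of the path at B3LYP-D3(BJ)/def2-SVP in the gas phase.

What remains of these values once the dispersion term is left out? The calculation then gives a 45.8 kcal/mol barrier in electronic energy above the minimum at the reactant end of the path at B3LYP/def2-SVP//B3LYP-D3(BJ)/def2-SVP in the gas phase, and at B3LYP-D3(BJ)/def2-SVP, in electronic energy, the D3(BJ) dispersion term lowers the barrier, counted from the minimum at the reactant end of the path, by 2.2 kcal/mol. The product comes out with a 19.0 kcal/mol reaction energy in electronic energy between the minima at the two ends of the path at B3LYP/def2-SVP//B3LYP-D3(BJ)/def2-SVP in the gas phase.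

What does the third level make of the same step? Here the calculation gives a 47.3 kcal/mol barrier in electronic energy above the minimum at the reactant end of the path at M06-2X/def2-TZVP//B3LYP-D3(BJ)/def2-SVP in the gas phase. For the product it gives a 17.4 kcal/mol reaction energy in electronic energy between the minima at the two ends of the path at M06-2X/def2-TZVP//B3LYP-D3(BJ)/def2-SVP in the gas phase. As for the shift in the barrier, set against B3LYP-D3(BJ)/def2-SVP, M06-2X/def2-TZVP//B3LYP-D3(BJ)/def2-SVP raises the barrier, counted from the minimum at the reactant end of the path, by 3.8 kcal/mol, both in electronic energy in the gas phase.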